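Start with the bonds to be made and broken in this reaction: `C1CC[C:5](=[CH2:3])[C:2](=[CH2:9])C1.FC(F)C[CH:7]=[O:8]>>FC(F)C[C@H:7]1[CH2:9][C:2]2=[C:5](CCCC2)[CH2:3][O:8]1`. C9-C7 forms, and C3-O8 forms. C7-O8 drops to a single bond. C9-C2 drops to a single bond, C5-C3 drops to a single bond, and C2-C5 rises to a double bond.

What do you have on the left? The diene `[CH2:9]=[C:2]1CCCC[C:5]1=[CH2:3]` is a six-membered carbon ring with two methylene ends, C3 on C5 and C9 on C2, and C2 and C5 are neighbours in that ring. Its partner `[O:8]=[CH:7]CC(F)F` is an aldehyde whose C7 carries a difluoroethyl chain. And on the right? C7, C9, C2, C5, C3 and O8 make a six-membered ring, and that ring shares C2 and C5 with the carbon ring.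

The step drawn here, read from left to right, is a hetero-Diels-Alder reaction of a diene with a heterodienophile.

At the saddle point the reacting atoms form a ring of six atoms, and the shape is endo. That saddle point and the minima on both sides were optimised at B3LYP-D3(BJ)/def2-SVP, and every other level you will meet here is a single point on those geometries. So ask yourself two things. How high is the barrier at each level? And what does each level give for the reaction energy?

The setting, unless another is named: electronic energy, B3LYP-D3(BJ)/def2-SVP, the gas phase, with a barrier measured from the separated molecules. You start from a barrier of 17.8 kcal/mol above the separated molecules, in electronic energy at B3LYP-D3(BJ)/def2-SVP in the gas phase. Beside that barrier stands a reaction energy that comes to -34.3 kcal/mol between the separate, relaxed molecules of the two sides, in electronic energy at B3LYP-D3(BJ)/def2-SVP in the gas phase.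

What does PBE0-D3(BJ)/def2-SVP give? The calculation returns a barrier of 15.9 kcal/mol above the separated molecules, in electronic energy at PBE0-D3(BJ)/def2-SVP//B3LYP-D3(BJ)/def2-SVP in the gas phase. For the two sides of the step there is a reaction energy that comes to -43.0 kcal/mol between the separate, relaxed molecules of the two sides, in electronic energy at PBE0-D3(BJ)/def2-SVP//B3LYP-D3(BJ)/def2-SVP in the gas phase. Set the barrier against your starting point: going from B3LYP-D3(BJ)/def2-SVP to PBE0-D3(BJ)/def2-SVP//B3LYP-D3(BJ)/def2-SVP, in electronic energy in the gas phase, lowers the barrier, counted from the separated molecules, by 1.9 kcal/mol.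

Stay with that name and take its other basis set: what about PBE0-D3(BJ)/def2-TZVP? Here you read a barrier of 18.3 kcal/mol above the separated molecules, in electronic energy at PBE0-D3(BJ)/def2-TZVP//B3LYP-D3(BJ)/def2-SVP in the gas phase, and the step as a whole shows a reaction energy that comes to -36.6 kcal/mol between the separate, relaxed molecules of the two sides, in electronic energy at PBE0-D3(BJ)/def2-TZVP//B3LYP-D3(BJ)/def2-SVP in the gas phase. As for the shift, going from B3LYP-D3(BJ)/def2-SVP to PBE0-D3(BJ)/def2-TZVP//B3LYP-D3(BJ)/def2-SVP, in electronic energy in the gas phase, moves the barrier, counted from the separated molecules, by 0.5 kcal/mol: the two values count as about the same.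

Now the last family, beginning with ωB97X-D/def2-SVP. On those geometries you now have a barrier of 21.4 kcal/mol above the separated molecules, in electronic energy at ωB97X-D/def2-SVP//B3LYP-D3(BJ)/def2-SVP in the gas phase. Alongside it you get a reaction energy that comes to -39.3 kcal/mol between the separate, relaxed molecules of the two sides, in electronic energy at ωB97X-D/def2-SVP//B3LYP-D3(BJ)/def2-SVP in the gas phase. Against the starting point, going from B3LYP-D3(BJ)/def2-SVP to ωB97X-D/def2-SVP//B3LYP-D3(BJ)/def2-SVP, in electronic energy in the gas phase, raises the barrier, counted from the separated molecules, by 3.6 kcal/mol.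

One level remains, ωB97X-D/6-311+G(d,p). What stands there? You find a barrier of 22.8 kcal/mol above the separated molecules, in electronic energy at ωB97X-D/6-311+G(d,p)//B3LYP-D3(BJ)/def2-SVP in the gas phase, and for the two sides a reaction energy that comes to -33.1 kcal/mol between the separate, relaxed molecules of the two sides, in electronic energy at ωB97X-D/6-311+G(d,p)//B3LYP-D3(BJ)/def2-SVP in the gas phase. Its shift completes the set: going from B3LYP-D3(BJ)/def2-SVP to ωB97X-D/6-311+G(d,p)//B3LYP-D3(BJ)/def2-SVP, in electronic energy in the gas phase, raises the barrier, counted from the separated molecules, by 5.0 kcal/mol.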